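The groups on the reacting atoms can be read off the drawing `Cc1ccc(/[CH:4]=[CH:1]/[CH2:8][Si:9](F)(F)F)cc1>>Cc1ccc([C@H:4]([CH:1]=[CH2:8])[Si:9](F)(F)F)cc1`. On the left, C4 carries one hydrogen and an aromatic ring with a methyl group para to C4, and C4 is joined by a trans double bond to C1. C1 carries one hydrogen and is joined to the methylene carbon C8, and C8 bears Si9, a silicon atom with three fluorine atoms on it. On the right, Si9 sits on C4, which now carries four different groups: hydrogen, the aromatic ring, the trifluorosilyl group and C1. C1 and C8 make up a vinyl group with a methylene end at C8. The left side thus holds its double bond next to the aromatic ring, whereas the right side holds it at the chain end, with the ring on the saturated carbon C4. The step drawn here, read from left to right, is a 1,3-silyl shift of an allylsilane. C8 and C4 are both joined to C1, so Si9 ends up on the atom at the opposite end of the three-carbon unit. As drawn, Si9-C4 forms and Si9-C8 breaks. C8-C1 rises to a double bond and C1-C4 drops to a single bond. The ring, its methyl group and the three fluorine atoms appear unchanged on both sides.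

To follow Si9 along the path, two conventions apply: energies are given in electronic energy at B3LYP-D3(BJ)/def2-SVP in the gas phase, unless something else is named, and a barrier is counted from the minimum at the reactant end of the path, and by bond order is meant the Wiberg bond order in the IAO basis. For Si9 and its two carbon partners C8 and C4, 26% of the way along the stretch of the path in which the bonds change the electronic energy at B3LYP-D3(BJ)/def2-SVP in the gas phase lies 36.2 kcal/mol above the minimum at the reactant end of the path; Si9-C4 measures 2.47 Å (bond order 0.13), Si9-C8 measures 1.93 Å (0.65). Where does the transition state lie? The transition state is reached at 53% of the stretch of the path in which the bonds change. How high is the barrier? The computed profile has a barrier of 47.2 kcal/mol above the minimum at the reactant end of the path, in electronic energy at B3LYP-D3(BJ)/def2-SVP in the gas phase. Beside it stands a barrier of 47.5 kcal/mol above the minimum at the reactant end of the path, in electronic energy at ωB97M-V/def2-TZVP//B3LYP-D3(BJ)/def2-SVP in the gas phase. How far have the forming and the breaking bond come at the transition state? At the transition state the two forming and breaking bonds stand, on average, at 52% of their change in bond order; under 40% counts as early and over 60% as late, so it is central; the per cent of the stretch measures something else, the place on the way. The path has a single stage. Beyond the transition state, the atom to look at is again Si9. 97% of the way along the stretch of the path in which the bonds change the electronic energy at B3LYP-D3(BJ)/def2-SVP in the gas phase lies 26.0 kcal/mol above the minimum at the reactant end of the path; Si9-C4 measures 1.89 Å (bond order 0.75), Si9-C8 measures 2.73 Å (0.07). The point at 97% of that stretch is not the path's end: its energy stands 20.3 kcal/mol above the minimum at the product end of the path. The calculation gives a reaction energy between the minima at the two ends of the path, in electronic energy at B3LYP-D3(BJ)/def2-SVP in the gas phase that comes to 5.7 kcal/mol.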